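I start with the drawing. The reactant `COc1ccc(-c2ccc(-[c:4]3[n:5][s:1][c:3](=O)[o:8]3)o2)cc1` has a five-membered ring of C4, N5, S1, C3 and O8. C3 carries a carbonyl oxygen outside the ring. C4 carries a furan. The far position of that furan carries an aryl group. The second reactant, `O=c1oc(-c2ccc(-c3cc(F)cc(F)c3)o2)ns1`, has the same ring and the same furan. One thing differs: the aryl group is 4-methoxyphenyl in the one and 3,5-difluorophenyl in the other.

Two bonds break, C4-O8 and S1-C3. C3 and O8 leave with the carbonyl oxygen as `O=C=O`. C4, N5 and S1 stay on the furan, and I get `COc1ccc(-c2ccc(C#[N+][S-])o2)cc1`.

Where is the change? It touches no reacting atom. It sits on no neighbour of one either. The whole furan stands between it and C4.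

The forecaster reasoned that C4 was becoming the carbon of a dipole. It reasoned that an aryl group pushing density toward C4 would stabilise that dipole. It expected the para-methoxy group to relay donation through the furan to C4. It expected the two meta fluorines to withdraw by induction. The 4-methoxyphenyl member should then have the lower barrier. The gap should be small, because the effect would have to pass through a whole furan and a biaryl link.

For the energies, unless something else is named, an energy here is an electronic energy at ωB97M-V/def2-TZVP on geometries from B3LYP-D3(BJ)/def2-SVP in the gas phase, and a barrier is counted from the reactant at its lowest located minimum. On the direction, the blind forecast that the 4-methoxyphenyl member would have the lower barrier holds: the barrier in electronic energy above the reactant at its lowest located minimum at ωB97M-V/def2-TZVP//B3LYP-D3(BJ)/def2-SVP in the gas phase for the 4-methoxyphenyl member, 41.8 kcal/mol, is lower than that for the 3,5-difluorophenyl member, 43.9 kcal/mol. The blind forecast of 1.0 kcal/mol for the gap by which the 4-methoxyphenyl member would lie below the other, both barriers taken in electronic energy above the reactant at its lowest located minimum at ωB97M-V/def2-TZVP//B3LYP-D3(BJ)/def2-SVP in the gas phase, came out 1.1 kcal/mol too small, which counts as a hit. The barrier in electronic energy above the reactant at its lowest located minimum at ωB97M-V/def2-TZVP//B3LYP-D3(BJ)/def2-SVP in the gas phase of the 4-methoxyphenyl member lies 2.1 kcal/mol below that of the 3,5-difluorophenyl member.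

Now I look at the transition state of each member. Bond orders are Wiberg bond orders in the IAO basis, at B3LYP-D3(BJ)/def2-SVP. I go to C4-O8 now, for C4 bears the furan. The two members are about the same in the C4-O8 distance and the mean share of their change in bond order that the two breaking bonds have made, all at the transition state.

S1-C3 is the other breaking bond, and both its atoms lie two bonds from C4. S1-C3 at the transition state of the 4-methoxyphenyl member, 2.14 Å, is shorter than that bond at the transition state of the 3,5-difluorophenyl member, 2.23 Å.

I set each member's two bonds against each other. At the transition state of the 4-methoxyphenyl member, S1-C3 is less advanced than C4-O8, and at the transition state of the 3,5-difluorophenyl member, S1-C3 is less advanced than C4-O8.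

How evenly do the two bonds break? The synchronicity at the transition state of the 3,5-difluorophenyl member, 0.83, is larger than that at the transition state of the 4-methoxyphenyl member, 0.77.

Where does the step end? The reaction energy in electronic energy between the separate, relaxed molecules of the two sides at ωB97M-V/def2-TZVP//B3LYP-D3(BJ)/def2-SVP in the gas phase for the 3,5-difluorophenyl member, 22.2 kcal/mol, and that for the 4-methoxyphenyl member, 21.7 kcal/mol, are about the same.

I check one further pair of barriers. The barrier in electronic energy above the reactant at its lowest located minimum at B3LYP-D3(BJ)/def2-SVP in the gas phase for the 3,5-difluorophenyl member, 35.4 kcal/mol, and that for the 4-methoxyphenyl member, 34.4 kcal/mol, are about the same.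

Does the S1-C3 distance at the transition state go along with the barrier here?

In this pair the lower barrier in electronic energy above the reactant at its lowest located minimum at ωB97M-V/def2-TZVP//B3LYP-D3(BJ)/def2-SVP in the gas phase goes with the shorter S1-C3 distance at the transition state.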